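The question is which bonds change in the step `C[C:6]1=[CH:1][C@@H:8]2[C:2](=O)[O:7][C@H:10]1[CH:5]=[C:4]2c1ncco1>>C[c:6]1[cH:1][cH:8][c:4](-c2ncco2)[cH:5][cH:10]1.O=[C:2]=[O:7]` and how high its barrier stands.

Two of the carbons that lose a bond, C8 and C10, are bridgeheads of the reactant, and each carries one hydrogen. C8 is bonded to the carbonyl carbon C2, C10 is bonded to the ring oxygen O7, and C2 and O7 are joined to each other in a two-atom ester bridge. The other neighbours of C8 are C1, which bears a hydrogen, and C4, which carries an oxazole ring through the carbon between that ring's nitrogen and oxygen. The other neighbours of C10 are C5, which bears a hydrogen, and C6, which carries a methyl group. Two further bridges link C8 and C10: C1-C6 and C4-C5, each drawn as a double bond. These two bridges and the two bridgeheads make up a six-membered ring.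

As drawn, from left to right, this step is a retro-Diels-Alder loss of carbon dioxide from the bicyclic adduct of a 2-pyrone and an alkyne.

Two bonds break: C8-C2 and C10-O7. The ester bridge leaves as carbon dioxide, in which O7-C2 rises to a double bond. In the six-membered ring, C8-C1, C8-C4, C6-C10 and C10-C5 gain double-bond character, while C1-C6 and C4-C5 give up part of theirs. That ring is now a benzene ring, `Cc1ccc(-c2ncco2)cc1`.

Both barriers count from the reactant at its lowest located minimum, at B3LYP-D3(BJ)/def2-SVP in the gas phase, with geometries and harmonic frequencies of that level; in this class one molecule passes through the saddle point. The zero-point energy is the vibrational energy left at absolute zero; the saddle point's share less the starting point's is added to the electronic barrier. This step has an electronic barrier of 15.6 kcal/mol; with zero-point energy it stands at 13.8 kcal/mol: a correction of -1.8 kcal/mol. In the 356 steps counted for this class the median correction is -1.7 kcal/mol, four in five from -1.9 kcal/mol to -1.5 kcal/mol; this step's correction lies inside that range. With 1.7 kcal/mol taken off, the electronic barrier met the barrier with zero-point energy within 0.2 kcal/mol in at least four of five counted steps; the same serves for a further step of the class. Checked on this step itself: 13.9 kcal/mol from the rule, 13.8 kcal/mol from the calculation, a distance of 0.1 kcal/mol, inside the margin.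

How often such an estimate holds was counted on some computed cases of the class; for further cases it may hold less often.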